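On seeing the structures, the forecaster thought of a ring closure in which the two new bonds would not advance alike. The drawn molecules set the frame. One reactant, `C[C:3](Cl)=[C:4]=O`, is a chain in which C3 carries a methyl group and a chlorine atom and is doubly bonded to C4, and C4 is in turn doubly bonded to oxygen. The other reactant, `C[C:7]1=[CH:6]C1`, is a three-membered ring with a double bond between C6, which bears a hydrogen, and C7, which bears a methyl group. In the product `C[C@:3]1(Cl)[C:4](=O)[C@@H:6]2C[C@@:7]21C` a four-membered ring is fused to the three-membered ring along C6-C7. The bond C3-C7 forms and the bond C4-C6 forms. C3-C4 drops to a single bond, and C6-C7 drops to a single bond.

The forecaster reasoned that C4 would be the electrophilic end of its molecule, the site that should engage the ring double bond at the outset. It reasoned that donation from that double bond into an empty orbital at C4 should be the main interaction at the saddle point. The forecaster argued that positive character would then develop on C7, where the methyl group could stabilise it. On this reasoning C4-C6 was expected to be the more developed contact at the saddle point, while C3-C7 was expected to remain long and only incipient. The forecaster thought that the chlorine on C3 would make its molecule a better electrophile, and it reasoned that the high energy of the ring double bond should help as well. From these two points the forecaster concluded that the climb from the complex should stay below what an ordinary alkene would need. The forecaster judged that a saddle point with one bond unformed and the cumulated chain only partly bent would look like the reactants, so it guessed an early position.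

For naming the two molecules, partner A is `C[C:3](Cl)=[C:4]=O`, which bears C3 and C4, and partner B is `C[C:7]1=[CH:6]C1`, which bears C6 and C7. The geometry of the optimised saddle point comes next, beginning with the contact to the carbonyl carbon, where the structure has C4-C6 measuring 1.92 Å at the transition state. The forecast of 2.05 Å for C4-C6 came out 0.13 Å too long, which counts as a hit. Between the two methyl-bearing carbons the same structure has C3-C7 measuring 3.11 Å. On this second distance, the forecast of 2.65 Å for C3-C7 came out 0.46 Å too short. The motion across the saddle point belongs to a single imaginary frequency of 354i cm-1, and within it C4-C6 makes up 98% of the stretching of the two forming bonds in the imaginary mode.

How far the electrons have moved is the next question, and here the bond orders are of Wiberg's kind, in the IAO basis and the charges are IAO charges. By that count C4-C6 has covered 42% of the way to its product bond order at the transition state, and C3-C7 has covered 6% of the way to its product bond order. For the pair as a whole, the two forming bonds have made 24% of their change in bond order on average. As to where the saddle point lies along the path, the blind forecast that the transition state would be early holds: the transition state is early. Charge has passed between the molecules at this point: partner B has given up 0.30 e of charge at the transition state.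

There remains the height of the climb. For what follows, energies are given in electronic energy at B3LYP-D3(BJ)/def2-SVP in the gas phase, unless something else is named, and a barrier is counted from the complex of the two partners. The calculation finds a barrier in electronic energy above the complex of the two partners at B3LYP-D3(BJ)/def2-SVP in the gas phase that comes to 8.8 kcal/mol. The blind forecast of 14.0 kcal/mol for the barrier in electronic energy above the complex of the two partners at B3LYP-D3(BJ)/def2-SVP in the gas phase came out 5.2 kcal/mol too high.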